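Bonds to track in `FC(F)(F)[C:7]#[CH:2].Cl[B:1](Cl)[Cl:6]>>FC(F)(F)/[C:7](=[CH:2]/[B:1](Cl)Cl)[Cl:6]`: C2-B1, C7-Cl6 and B1-Cl6. As drawn, from left to right, this step is a haloboration of an alkyne, boron and the halogen adding to one side over four centres.

Left side, two neutral molecules. `[CH:2]#[C:7]C(F)(F)F` is a terminal alkyne: C2 is the end carbon and carries a hydrogen, and C7 is the inner carbon and carries the trifluoromethyl group. `Cl[B:1](Cl)[Cl:6]` is boron trichloride, with B1 at the centre and Cl6 as one of its three chlorines. Right side, one neutral molecule: `FC(F)(F)/[C:7]([Cl:6])=[CH:2]/[B:1](Cl)Cl`, an alkenyl dichloroborane. C2-B1 is a new bond, and it puts boron on the terminal carbon, the one with the hydrogen. C7-Cl6 is the other new bond, and it puts a chlorine on the carbon with the trifluoromethyl group. B1-Cl6 is lost, and it is the one bond that breaks. The chlorine now on C7 is the very atom that was on B1. C2-C7 is drawn triple in the alkyne and double in the product. Boron has three bonds on each side: three to chlorine in the reactant, two to chlorine and one to C2 in the product. The product's double bond is drawn with a defined geometry: B1 and Cl6 are cis across C2-C7, and B1 and the trifluoromethyl group are trans.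

A reaction energy here is the product side's energy less the reactant side's, taken between the separate, relaxed molecules of the two sides; everything here is at B3LYP-D3(BJ)/def2-SVP in the gas phase, the geometries and harmonic frequencies too; in this class two molecules become one. The correction of this step is +2.7 kcal/mol: its reaction energy is -25.0 kcal/mol in electronic energy and -22.3 kcal/mol with zero-point energy. Every vibration keeps some energy even at absolute zero, its zero-point energy; where two molecules join, part of their translation and rotation turns into new vibrations, which add to the product side's zero-point energy. Over 22,029 computed steps of every class in which two molecules become one (up to 28 non-hydrogen atoms), +4.5 kcal/mol is the median correction, and from +3.4 kcal/mol to +5.6 kcal/mol lie four in five; so a step of no known class is estimated by its electronic reaction energy plus 4.5 kcal/mol, with 1.1 kcal/mol as the margin. That margin comes from the classes counted, most of them cycloadditions, and holds less often outside them. Among 62 counted steps of this class the median correction is +2.7 kcal/mol; +2.4 kcal/mol to +3.1 kcal/mol holds four in five; this step lies inside that range. The class's rule gives a further step's reaction energy with zero-point energy as its electronic reaction energy plus 2.7 kcal/mol, give or take 0.4 kcal/mol, as far as that range reaches from the median; neither margin says how accurate a reaction energy is at this level: each measures the spread of the correction. On this step the coarser rule gives -20.5 kcal/mol against -22.3 kcal/mol computed: 1.8 kcal/mol apart, outside the coarser rule's margin of 1.1 kcal/mol. With the class's median, -25.0 kcal/mol plus 2.7 kcal/mol, the estimate for this step, -22.3 kcal/mol, meets the computed value to the tenth; of the two the class's rule lands nearer.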